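The bonds to break in `c1ccc(-[n:4]2[n:1][n:7][c:5](-c3ccccn3)[n:3]2)cc1>>c1ccc([N-:4][N+:3]#[C:5]c2ccccn2)cc1.[N:1]#[N:7]` are C5-N7 and N4-N1. The step drawn here, read from left to right, is a loss of dinitrogen from a 2-substituted tetrazole to a nitrile imine.

The left side is one molecule, a five-membered ring of four nitrogens and one carbon. Going round it, N4 is joined to N1, N1 to N7, N7 to C5, C5 to N3, and N3 back to N4. N4 carries a phenyl ring. C5 carries a pyridine ring, attached through the pyridine carbon next to the pyridine nitrogen. N3 is the ring atom between these two substituted positions, and every atom on this side is drawn with no formal charge.

The right side is two molecules. One is dinitrogen, made up of N1 and N7, with N1-N7 drawn as a triple bond. The other is an open chain of C5, N3 and N4, with the pyridine ring on C5 and the phenyl ring on N4. C5-N3 is drawn as a triple bond in this chain, N3 bears a formal positive charge, and N4 bears a formal negative charge.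

Both triple bonds stand between atoms that are already neighbours in the ring, and no pair of atoms apart on the left is joined on the right. At the reacting atoms, C5 has N7 and N3 as ring neighbours on the left and N3 as its one nitrogen partner on the right. N4 has three bonded partners on the left and two on the right, the phenyl carbon and N3.

A reaction energy is the difference between the separate, relaxed molecules of the two sides; the two levels differ in how the energy is computed, not in the structures: the geometries are those of B3LYP-D3(BJ)/def2-SVP; the comparison is of electronic energies in the gas phase. This step's reaction energy is 16.2 kcal/mol at B3LYP/def2-SVP and 20.3 kcal/mol at B3LYP-D3(BJ)/def2-SVP: a shift of +4.1 kcal/mol. Within the class, over 274 counted steps, the shift has a median of +3.6 kcal/mol, eight of ten from +2.9 kcal/mol to +4.3 kcal/mol; this step, one of those counted, lies inside that span. Given a further step of the class, the class's rule gives that step's reaction energy at B3LYP-D3(BJ)/def2-SVP as the one at B3LYP/def2-SVP plus 3.6 kcal/mol, usually to within 0.7 kcal/mol (how far that span reaches from its median); it is the shift's spread that the margin measures: how near either level comes to the true value is another matter. For this step the rule yields 16.2 kcal/mol plus 3.6 kcal/mol, that is 19.8 kcal/mol, where B3LYP-D3(BJ)/def2-SVP gives 20.3 kcal/mol; the difference, 0.5 kcal/mol, is inside the margin.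

How often such an estimate holds was counted on some computed cases of the class; for further cases it may hold less often.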